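The reactant end of the path holds the two partners with every bond as drawn on the left of the reaction `CC(C)/[CH:6]=[N+:1](/C)[CH2-:5].C[C:8]#[C:9]Br>>CC(C)[C@H:6]1[N:1](C)[CH2:5][C:9](Br)=[C:8]1C`. As drawn, from left to right, this step is a 1,3-dipolar cycloaddition of an azomethine ylide to an alkyne.

The azomethine ylide `CC(C)/[CH:6]=[N+:1](/C)[CH2-:5]` has its three atoms of interest in a row: C6, N1 and C5. C6 bears an isopropyl group and one hydrogen and is joined to N1 by a double bond. N1 bears a methyl group and the formal positive charge. C5 is a methylene end with the formal negative charge, joined to N1 by a single bond. The alkyne `C[C:8]#[C:9]Br` has a triple bond between C8 and C9, with a methyl group on C8 and a bromine atom on C9.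

Comparing the two sides of the drawing, two bonds form: C6-C8 joins the carbon with the isopropyl group to the carbon with the methyl group, and C5-C9 joins the methylene end to the carbon with the bromine atom. C6-N1 drops to a single bond, and the link between C8 and C9 is a double bond on the right. N1 then carries three single bonds, to the methyl group, C5 and C6, and no atom keeps a formal charge. The product `C[C:8]1=[C:9](Br)[CH2:5][N:1](C)[C@@H:6]1C(C)C` is a five-membered ring of N1, C5, C9, C8 and C6, with the bromine atom and the methyl group on the two carbons of its double bond and the isopropyl group on C6.

What remains open belongs to the calculation. Here the level is B3LYP-D3(BJ)/def2-SVP in the gas phase, energies are told in electronic energy and a barrier is measured from the complex of the two partners, save where something else is named. By bond order is meant the Wiberg bond order in the IAO basis.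

How high is the barrier between these two partners and the ring? The calculation gives a 4.2 kcal/mol barrier at B3LYP-D3(BJ)/def2-SVP in the gas phase, in electronic energy, above the complex of the two partners. Beside it stands a 5.9 kcal/mol barrier at ωB97M-V/def2-TZVP//B3LYP-D3(BJ)/def2-SVP in the gas phase, in electronic energy, above the complex of the two partners.

Where does the transition state lie? The transition state lies at 21% of the stretch of the path in which the bonds change.

How far have the bond changes come there? Judged by how far the bond changes have come at the transition state, 16% on average (under 40% early, over 60% late), the transition state is early; the per cent of the stretch says where it lies on the way, which is another measure. Along the path the bonds change in one stage.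

The atoms to look at now are C6 and C8, and C5 and C9, the two pairs that the new bonds join. 25% into the stretch of the path in which the bonds change, the electronic energy at B3LYP-D3(BJ)/def2-SVP in the gas phase stands at 4.0 kcal/mol above the complex of the two partners; C6-C8 is 2.69 Å long (bond order 0.17), C5-C9 is 2.43 Å long (0.23).

The bonds to look at are C6-C8 and C5-C9. 97% into that stretch the energy stands at -61.0 kcal/mol; C6-C8 is 1.70 Å long (bond order 0.89), C5-C9 is 1.54 Å long (0.99).

The point at 97% of that stretch is not the path's end: its energy stands 21.8 kcal/mol above the minimum at the product end of the path. For the step as a whole, the calculation finds a -82.8 kcal/mol reaction energy at B3LYP-D3(BJ)/def2-SVP in the gas phase, in electronic energy, between the minima at the two ends of the path.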